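In `C1CCCCC1[C@@H]1CC[CH:9][C@]21C=CC(=CC2)C.[CH:7](C#N)=[CH2:4]>>N#C[CH:7][CH2:4][C@@H:9]1CC[C@H]([C@]12C=CC(=CC2)C)C1CCCCC1` the bond to make is C9-C4, and no bond has to break. C4-C7 falls to a single bond. The change drawn is an attack of a carbon radical on an alkene that bears an acceptor group.

What sits around the reacting atoms? The substrate is two rings sharing one carbon: a five-membered ring, and a six-membered ring that holds two carbon-carbon double bonds and a methyl group. C9 carries the unpaired electron and is bonded to the shared carbon. Its other neighbours are one hydrogen and a ring methylene. On the far side of the shared carbon, the neighbouring ring atom bears a cyclohexyl group. In the acrylonitrile, C4 is the methylene end and C7 bears the cyano group. In the product, C7 carries the unpaired electron beside that cyano group.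

Two things are open. How close do C9 and C4 come at the transition state, and how much has C4-C7 stretched there? And what does the addition cost?

The transition state shows C9-C4 measuring 2.32 Å at the saddle point and a C4-C7 distance of 1.36 Å in the transition structure. In the product, the same pair shows C9-C4 of length 1.55 Å at the end of the path and a C4-C7 distance of 1.49 Å at the path's end. Beside these stands the reactant, with C4-C7 measuring 1.33 Å at the start of the path.

Now the energies. The neural network potential OrbMol v2 yielded both geometries and energies. For these numbers, barriers count from the two partners' complex, as gas-phase free energy (298 K, 1 atm, low modes after Grimme).

How high is the climb to that transition state? The computation gives a barrier that comes to 6.8 kcal/mol. And where does the step finish? For the step as a whole, the computed result is a -21.7 kcal/mol reaction energy from the first minimum to the last. Only one starting conformer and arrangement of the partners was followed. The potential approximates ωB97M-V in def2-TZVPD.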